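Question: for the addition of `CC[C:5](C)=[N+:3]=[N-:9]` to `[CH:1]#[C:6]Cl`, follow the path from the two partners to the ring product and say where the transition state lies and how high the barrier is.

The atoms at which the bonds change are C5, N3, N9, C1 and C6, and at the transition state they form a ring of five atoms. Three of them come from the diazo compound `CC[C:5](C)=[N+:3]=[N-:9]`. There C5 carries an ethyl and a methyl group and is drawn with a double bond to N3, which bears the positive formal charge. N3 in turn is drawn with a double bond to the terminal N9, which bears the negative formal charge. The other two come from the alkyne `Cl[C:6]#[CH:1]`, where C6 carries the chlorine and C1 the hydrogen. The whole change is `CC[C:5](C)=[N+:3]=[N-:9].Cl[C:6]#[CH:1]>>CC[C@:5]1(C)[N:3]=[N:9][CH:1]=[C:6]1Cl`.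

Reading reactants against the product `CC[C@:5]1(C)[N:3]=[N:9][CH:1]=[C:6]1Cl` gives the list of changes. C5-C6 forms and N9-C1 forms, and these two new bonds close the ring. C5-N3 drops to a single bond. C6-C1, a triple bond in the alkyne, is drawn as a double bond in the product. C5 ends with four different neighbours: the ethyl group, the methyl group, N3 and C6.

Three things are open. Does the path pass through an intermediate? Where on the path is the highest point, and how high is it? How long are the two new bonds there, and how long at the product end?

Two conventions come ahead of the numbers: the bond orders are of Wiberg's kind, in the IAO basis and the charges are IAO charges. Also, energies are given in electronic energy at B3LYP-D3(BJ)/def2-SVP in the gas phase, unless something else is named, and a barrier is counted from the complex of the two partners.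

On the matter of an intermediate, the path runs in one stage. There is then a single saddle point to look for, and the calculation finds that the transition state lies at 27% of the stretch of the path in which the bonds change; judged by how far the bond changes have come, the transition state is early.

At that place the things to look at are the two gaps that close the ring, from C5 to C6 and from N9 to C1. In the computed path, at 27% of the stretch of the path in which the bonds change the electronic energy at B3LYP-D3(BJ)/def2-SVP in the gas phase is 11.7 kcal/mol above the complex of the two partners, with C5-C6 at 2.30 Å (bond order 0.26), N9-C1 at 2.40 Å (0.22). The height of the saddle point is a barrier in electronic energy above the complex of the two partners at B3LYP-D3(BJ)/def2-SVP in the gas phase that comes to 11.7 kcal/mol. A single-point energy on the same geometry yields a barrier in electronic energy above the complex of the two partners at ωB97M-V/def2-TZVP//B3LYP-D3(BJ)/def2-SVP in the gas phase that comes to 13.4 kcal/mol.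

Beyond the saddle point, how far along does each new bond reach the midpoint of its change? For the carbon-carbon bond, C5-C6 reaches half of its change at 43% of the stretch of the path in which the bonds change. For the nitrogen-carbon bond, N9-C1 reaches half of its change at 55% of that stretch.

What remains is the product end, where the same two distances and the energy are the things to read. There, at 97% of the stretch of the path in which the bonds change the electronic energy at B3LYP-D3(BJ)/def2-SVP in the gas phase is 50.1 kcal/mol below the complex of the two partners, with C5-C6 at 1.54 Å (bond order 0.96), N9-C1 at 1.58 Å (0.99).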